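`CO[C:5]1=[C:3](C2CCC2)[CH2:6][S:1](=O)(=O)[CH2:2]1`

C6-S1 and C2-S1 have to break in `CO[C:5]1=[C:3](C2CCC2)[CH2:6][S:1](=O)(=O)[CH2:2]1>>CO[C:5]([C:3](C1CCC1)=[CH2:6])=[CH2:2].O=[S:1]=O`, C6-C3 and C5-C2 each rise to a double bond, and C3-C5 drops to a single bond.

The step drawn here, read from left to right, is a cheletropic loss of sulfur dioxide from a 3-sulfolene to a diene.

What is the reactant? It is a single molecule built on a five-membered ring of S1, C2, C5, C3 and C6, in which the one carbon-carbon double bond joins C3 to C5. S1 is the sulfur of a sulfone: it carries two oxygens, and the methylene carbons C2 and C6 link it to the two ends of that double bond.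

What sits at the reacting atoms? C5 bears a methoxy group, bonded through its oxygen. C3 bears a cyclobutyl group. C2 and C6 bear two hydrogens each.

What comes out? Two molecules form, and the five-membered ring is gone. One is sulfur dioxide, in which S1 now bears its two oxygens and no carbon. The other is an open-chain diene: C2 and C6 are its terminal methylene ends, and the methoxy-bearing C5 and the cyclobutyl-bearing C3 are its inner pair.

The two barriers told here count from the reactant at its lowest located minimum; in this class one molecule passes through the saddle point; all at B3LYP-D3(BJ)/def2-SVP in the gas phase, the geometries and harmonic frequencies too.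

Vibrations keep half a quantum each even at absolute zero: the zero-point energy; its change on the way to the saddle point goes into the barrier.

-1.6 kcal/mol: that is the correction of this step, whose barrier is 17.6 kcal/mol in electronic energy and 16.0 kcal/mol with zero-point energy.

488 steps of the class are counted: their median correction is -2.0 kcal/mol, and four of five run from -2.2 kcal/mol to -1.7 kcal/mol; this step's correction lies over that range.

With only the electronic barrier of a further step in hand: take off 2.0 kcal/mol, keep 0.3 kcal/mol as margin; at least four of five counted steps lay inside.

17.6 kcal/mol less 2.0 kcal/mol leaves 15.6 kcal/mol; computed: 16.0 kcal/mol; the gap, 0.4 kcal/mol, lies outside the margin. B3LYP-D3(BJ)/def2-SVP puts this step's electronic barrier too low: on the same geometries ωB97M-V/def2-TZVP gives 31.7 kcal/mol.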